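In the reactant `C=[C:9](C)[C:3](N)(N)/[CH:6]=[CH:1]\[CH3:8]` the quaternary carbon C3 carries two amino groups, the isopropenyl carbon C9 and the alkene carbon C6. C9 itself bears a methyl group and a terminal methylene group. C6 is doubly bonded to C1, and C1 carries the methyl carbon C8, one of whose hydrogens is H8. The double bond is drawn with C3 and C8 on the same side. The products are the diaminodiene `N[C:3](N)=[CH:6][CH:1]=[CH2:8]` and propene `C=[CH:9]C`, and setting them beside the reactant tells which bonds must change. C8-H8 breaks and C9-H8 forms, so the hydrogen passes from the methyl group to the isopropenyl carbon. C3-C9 breaks, which releases propene. In the remaining chain C8-C1 rises to a double bond, C6-C1 drops to a single bond, and C3-C6 rises to a double bond. At the saddle point the reacting atoms C9, H8, C8, C1, C6 and C3 form a ring of six atoms.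

Two bonds are broken and one is made, while three others exchange their order along the chain. How high is the barrier of such a step, and how do the two ends of the path compare in energy? How far does each answer depend on the level at which the energy is evaluated? For the convention, what follows is electronic energy at B3LYP-D3(BJ)/def2-SVP in the gas phase wherever nothing else is named, with each barrier counted from the minimum at the reactant end of the path. The geometry's own level yields a barrier of 50.2 kcal/mol in electronic energy above the minimum at the reactant end of the path at B3LYP-D3(BJ)/def2-SVP in the gas phase. Between the two ends of the path it returns a reaction energy in electronic energy between the minima at the two ends of the path at B3LYP-D3(BJ)/def2-SVP in the gas phase that comes to 1.1 kcal/mol.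

The other levels are single points on these optimised structures. The same functional and basis set, taken alone, give a barrier of 51.2 kcal/mol in electronic energy above the minimum at the reactant end of the path at B3LYP/def2-SVP//B3LYP-D3(BJ)/def2-SVP in the gas phase. With it goes a reaction energy in electronic energy between the minima at the two ends of the path at B3LYP/def2-SVP//B3LYP-D3(BJ)/def2-SVP in the gas phase that comes to -2.2 kcal/mol. The next level in the series produces a barrier of 59.1 kcal/mol in electronic energy above the minimum at the reactant end of the path at M06-2X/def2-TZVP//B3LYP-D3(BJ)/def2-SVP in the gas phase. As for the shift, set against B3LYP-D3(BJ)/def2-SVP, M06-2X/def2-TZVP//B3LYP-D3(BJ)/def2-SVP raises the barrier, counted from the minimum at the reactant end of the path, by 8.9 kcal/mol, both in electronic energy in the gas phase. The accompanying quantity is a reaction energy in electronic energy between the minima at the two ends of the path at M06-2X/def2-TZVP//B3LYP-D3(BJ)/def2-SVP in the gas phase that comes to 5.1 kcal/mol. The remaining level has a barrier of 60.6 kcal/mol in electronic energy above the minimum at the reactant end of the path at ωB97M-V/def2-TZVP//B3LYP-D3(BJ)/def2-SVP in the gas phase. Here set against B3LYP-D3(BJ)/def2-SVP, ωB97M-V/def2-TZVP//B3LYP-D3(BJ)/def2-SVP raises the barrier, counted from the minimum at the reactant end of the path, by 10.4 kcal/mol, both in electronic energy in the gas phase. For the two ends of the path the calculation finds a reaction energy in electronic energy between the minima at the two ends of the path at ωB97M-V/def2-TZVP//B3LYP-D3(BJ)/def2-SVP in the gas phase that comes to 6.3 kcal/mol.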